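The cyclopropyl member is `CC[N:3]=[N+:2]=[N-:1].C[C:5](C1CC1)=[CH2:4]>>CC[N:3]1[N:2]=[N:1][CH2:4][C@:5]1(C)C1CC1`, and the formyl member is `CC[N:3]=[N+:2]=[N-:1].C[C:5](C=O)=[CH2:4]>>CC[N:3]1[N:2]=[N:1][CH2:4][C@@:5]1(C)C=O`. The two reactions shown share their class: either one, taken from left to right as drawn, is a 1,3-dipolar cycloaddition of an azide to an alkene.

Both reactions have the same azide, ethyl azide, on the left-hand side, next to an alkene as the second molecule. The azide's three nitrogens form a chain: N3 carries the ethyl group, N2 stands in the middle with a formal plus charge, and N1 is the end with a formal minus charge. The alkene has a methylene end, C4, and an inner carbon, C5, that carries a methyl group and one further group. On the right-hand side of each reaction stands a single molecule with a five-membered ring of N3, N2, N1, C4 and C5. It has two bonds that the left-hand side lacks: N3-C5 and N1-C4 are new. No link between labelled atoms is gone altogether, but C5-C4 drops to a single bond, N3-N2 drops to a single bond, and the formal charges on N2 and N1 are gone. The one group that is changed is the one on C5: a cyclopropyl ring in the cyclopropyl member, a formyl group in the formyl member. On both sides of each reaction it sits directly on C5, an atom whose bonds change, and on the right-hand side C5 is the ring carbon bonded to N3 and C4.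

Structures are not part of the comparison: reactants and products are the gas-phase ones in both media; a reaction energy is, for both members, the difference between the separate, relaxed molecules of the two sides, left-hand side subtracted from right-hand side; only the medium changes; the reaction energies stay electronic and at B3LYP-D3(BJ)/def2-SVP; lower means more negative or less positive, and a lower member is named only where the two differ by more than 1.0 kcal/mol. The reaction energies in the gas phase are -27.3 kcal/mol (the cyclopropyl member) and -24.2 kcal/mol (the formyl member): a difference of 3.1 kcal/mol, and the cyclopropyl member lies lower. In a conductor-like polarizable continuum model of toluene, -28.1 kcal/mol is computed as the reaction energy of the cyclopropyl member, -24.6 kcal/mol as that of the formyl member; the difference comes to 3.5 kcal/mol, and the lower value belongs to the cyclopropyl member. On paper, the formyl member's reaction forwards and the cyclopropyl member's backwards add up to an exchange, whose energy is the formyl member's reaction energy less the cyclopropyl member's. From the gas phase to the conductor-like model of toluene, -0.8 kcal/mol is the shift of the cyclopropyl member's reaction energy and -0.4 kcal/mol that of the formyl member's; with its sign, the difference is +3.1 kcal/mol before and +3.5 kcal/mol after the change, 0.4 kcal/mol apart. For this class the count runs over 837 pairs, which draw on 758 reactions: a reaction energy shifts by 0.5 kcal/mol in the median, a difference by 0.3 kcal/mol (sizes only); eight in ten differences change by 0.7 kcal/mol at most; 574 pairs can be ranked in the gas phase, and in the conductor-like model of toluene the ranking is unchanged in 541, reversed in none and lost, as too close, in 33; the pairs counted for the class include this pair. For one more pair from the class, no correction is applied: the difference in the gas phase is taken over in the conductor-like model of toluene, and eight times out of ten that misses by 0.7 kcal/mol or less; of the 574 ranked pairs the ranking survives in 541; a difference changes by 0.3 kcal/mol in the median, a reaction energy on its own shifts by 0.5 kcal/mol: more, though not twice as much; the 0.7 kcal/mol reflects how the differences scatter, not how accurate the continuum model is. This pair: a change of 0.4 kcal/mol in the difference, within the 0.7 kcal/mol that covers eight pairs in ten; and the cyclopropyl member keeps the lower reaction energy from the gas phase to the conductor-like model of toluene.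

How often such an estimate holds was counted on some computed cases of the class; for further cases it may hold less often.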